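`C[C:6](N)([OH:8])[O:2][CH:1]=O`

Both starting materials carry a formyl group on O2, and O2 is tied to the tetrahedral carbon C6. That carbon also bears a methyl group, the hydroxyl oxygen O8 and one further group. In `C[C:6](N)([OH:8])[O:2][CH:1]=O` this further group is amino, in `C[C:6](O)([OH:8])[O:2][CH:1]=O` it is a second hydroxyl. Nothing else is changed. The varied group sits directly on C6, an atom that gives up a bond in the step.

Written out for the amino case, the step is `C[C:6](N)([OH:8])[O:2][CH:1]=O>>C[C:6](N)=[O:2].O=[CH:1][OH:8]`. The bond C1-O8 forms, C1-O2 breaks, C6-O8 breaks, and C6-O2 rises to a double bond. The four reacting atoms make a ring of four at the transition state. The products are formic acid plus `CC(N)=O` or `CC(=O)O`.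

The forecaster reasoned that positive charge would build on C6 as O8 departs. It reasoned that a lone pair on the neighbouring heteroatom could push into the emerging carbonyl. Nitrogen was expected to push harder than oxygen, and that help was expected to count for more at the transition state than in the starting material. The ring and the formyl end are common to both, so the forecaster expected the donor on C6 alone to separate the two barriers.

For the energies, the level is ωB97M-V/def2-TZVP//B3LYP-D3(BJ)/def2-SVP in the gas phase and the energies are given in electronic energy, unless something else is named; a barrier is counted from the minimum at the reactant end of the path. On which barrier sits where: the blind forecast that the amino member would have the lower barrier holds: the barrier in electronic energy above the minimum at the reactant end of the path at ωB97M-V/def2-TZVP//B3LYP-D3(BJ)/def2-SVP in the gas phase for the hydroxy member, 44.9 kcal/mol, is higher than that for the amino member, 42.4 kcal/mol. By the calculation, the barrier in electronic energy above the minimum at the reactant end of the path at ωB97M-V/def2-TZVP//B3LYP-D3(BJ)/def2-SVP in the gas phase of the hydroxy member lies 2.5 kcal/mol above that of the amino member. On the size of that gap: the blind forecast of 4.0 kcal/mol for the gap by which the amino member would lie below the other, both barriers taken in electronic energy above the minimum at the reactant end of the path at ωB97M-V/def2-TZVP//B3LYP-D3(BJ)/def2-SVP in the gas phase, came out 1.5 kcal/mol too large, which counts as a hit.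

Now the transition states, where bond orders are Wiberg bond orders in the IAO basis, at B3LYP-D3(BJ)/def2-SVP. The varied group stands on C6. The bond to ask about there is C6-O8. The calculation finds that at the transition state of the amino member, C1-O8 is less advanced than C6-O8, and that at the transition state of the hydroxy member, C6-O8 is further along than C1-O2. At the formyl carbon, C1-O8 and C1-O2 are about equally far along at the transition state of the amino member, and C1-O8 and C1-O2 are about equally far along at the transition state of the hydroxy member. For the new bond to O8 the calculation gives that C1-O8 stands at 43% of its change in bond order at the transition state of the amino member, while C1-O8 stands at 48% of its change in bond order at the transition state of the hydroxy member. Across the pair, the two members are about the same in the mean share of their change in bond order that the three forming and breaking bonds have made, the share of its change in bond order that C1-O2 has made, the share of its change in bond order that C6-O8 has made and the synchronicity, all at the transition state. As for the place on the path, the transition state is central in both members.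

At the end of the step, the calculation gives that the reaction energy in electronic energy between the minima at the two ends of the path at ωB97M-V/def2-TZVP//B3LYP-D3(BJ)/def2-SVP in the gas phase for the amino member, -9.0 kcal/mol, and that for the hydroxy member, -9.1 kcal/mol, are about the same.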